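Question: when `Cl[C:5]#[N+:7][N-:9]c1ccccc1` meets `[CH2:4]=[CH:1]OC`, how high is the barrier to ring closure, how long are the two new bonds at the saddle point, and where on the path does that saddle point lie?

The forecaster thought at once of a three-atom unit, C5 through N7 to N9, adding across the double bond of the vinyl ether. The drawn structures show what has to happen. C5-C4 forms and N9-C1 forms, and the product is a five-membered ring that carries chlorine on C5, the phenyl group on N9 and the methoxy group on C1. To keep the names straight, partner A is `Cl[C:5]#[N+:7][N-:9]c1ccccc1`, which bears C5, N7 and N9, and partner B is `[CH2:4]=[CH:1]OC`, which bears C1 and C4.

The forecaster reasoned that the methoxy group on C1 would push electron density toward C4 and make that carbon the nucleophilic end. It reasoned that the chlorine on C5 would leave C5 as the electrophilic end. The attack of C4 on C5 was expected to be the leading interaction, so the forecaster expected the carbon-carbon contact to be the shorter of the two at the saddle point. The contact from N9 to C1 should then be clearly longer, since the forecaster thought that it would form as a consequence of charge gathering on C1. For the energy, the forecaster argued that the electronic barrier would be small for this pairing, but that bringing two molecules together would cost entropy. The forecaster concluded that the free energy barrier would be set mainly by that cost. With both contacts still long and the three-atom unit hardly bent, the saddle point was expected to come early on the path.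

Now the answer from the calculation, beginning with geometry. The reacting atoms form a ring of five atoms at the saddle point, and the optimised structure has C5-C4 at 2.41 Å at the transition state. The forecast of 2.15 Å for C5-C4 was 0.26 Å too short. The second contact appears as N9-C1 at 2.60 Å. For this nitrogen-carbon distance, the forecast of 2.50 Å for N9-C1 was 0.10 Å too short, which counts as a hit. At the other end of the path the same two bonds stand as C5-C4 at 1.50 Å at the product end of the path and N9-C1 at 1.46 Å. The motion across the saddle point belongs to a single imaginary frequency of 216i cm-1.

The next question is how far the bonding has changed. A convention is needed here: the bond orders are of Wiberg's kind, in the IAO basis and the charges are IAO charges, at B3LYP-D3(BJ)/def2-SVP. For the carbon-carbon bond, C5-C4 has covered 20% of the way to its product bond order at the transition state, and for its companion, N9-C1 has covered 12% of the way to its product bond order. Within the two partners the calculation finds a C5-N7 bond order of 2.01 and a C4-C1 bond order of 1.65. As to the place of the saddle point on the path, the blind forecast that the transition state would be early holds: the saddle point is early.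

What remains is the energy, and its convention comes before any value: unless something else is named, an energy here is a free energy (low modes after Grimme, 1 M) at PBE0-D3(BJ)/def2-TZVP on geometries from B3LYP-D3(BJ)/def2-SVP in the gas phase, and a barrier is counted from the separated molecules. Ring closure comes with a reaction energy of -58.5 kcal/mol in free energy (low modes after Grimme, 1 M) between the separate, relaxed molecules of the two sides at PBE0-D3(BJ)/def2-TZVP//B3LYP-D3(BJ)/def2-SVP in the gas phase. Reaching the saddle point takes 8.0 kcal/mol of electronic energy to distort partner A into its transition-state shape at B3LYP-D3(BJ)/def2-SVP in the gas phase. The vinyl ether needs 1.7 kcal/mol of electronic energy to distort partner B into its transition-state shape at B3LYP-D3(BJ)/def2-SVP in the gas phase. Set against these costs is an electronic interaction energy of -10.9 kcal/mol between the two distorted partners at the transition state at B3LYP-D3(BJ)/def2-SVP in the gas phase. The answer to the first part of the question is a barrier of 12.9 kcal/mol in free energy (low modes after Grimme, 1 M) above the separated molecules at PBE0-D3(BJ)/def2-TZVP//B3LYP-D3(BJ)/def2-SVP in the gas phase. The blind forecast of 21.0 kcal/mol for the barrier in free energy (low modes after Grimme, 1 M) above the separated molecules at PBE0-D3(BJ)/def2-TZVP//B3LYP-D3(BJ)/def2-SVP in the gas phase was 8.1 kcal/mol too high.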